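What can be read off the drawing, before any number is asked for? The step is drawn as `Fc1ccccc1[C:6]#[N+:9][S-:5].C/[CH:8]=[CH:2]\C=O>>C[C@@H:8]1[C:6](c2ccccc2F)=[N:9][S:5][C@@H:2]1C=O`. C6 carries a fluorophenyl ring and is bonded to N9, and N9 is bonded to S5. On the other molecule C8 carries a methyl group, and C2 carries the aldehyde group. As drawn, from left to right, this step is a 1,3-dipolar cycloaddition of a nitrile sulfide to an alkene. Partner A is `Fc1ccccc1[C:6]#[N+:9][S-:5]`, which bears S5, C6 and N9, and partner B is `C/[CH:8]=[CH:2]\C=O`, which bears C2 and C8.

Which bonds have to change? C6-C8 forms and S5-C2 forms, and these are the two new bonds. C8-C2 drops to a single bond. C6-N9, drawn triple in partner A, is drawn double in the product. The product holds a five-membered ring.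

The forecaster reasoned that the two ends of partner A would behave differently. It argued that a large, soft sulfur should interact usefully from a distance. S5-C2 should then be clearly longer than C6-C8 at the transition state. Even allowing for the longer final bond to sulfur, C6-C8 was expected to have come further than S5-C2. The forecaster reasoned that a reactive dipole and an activated alkene should give an accessible barrier. It argued that bending the linear dipole would add to that barrier.

How long are the forming bonds at the saddle point? The optimised structure has lengths of 2.18 Å for C6-C8 and 2.76 Å for S5-C2 at the transition state. The forecast of 2.20 Å for C6-C8 is 0.02 Å longer than the calculated value and counts as a hit. Turning to the sulfur end, the forecast of 2.50 Å for S5-C2 is 0.26 Å shorter than the calculated value. Is that point a true saddle? It has a single imaginary frequency of 343i cm-1, and along the path the bonds change in one stage.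

How far has each bond come by then? Bond orders are Wiberg bond orders in the IAO basis and charges are IAO charges, at B3LYP-D3(BJ)/def2-SVP. The computed structure has C6-C8 with a bond order of 0.32 at the transition state and S5-C2 with a bond order of 0.21. C6-C8 has covered 33% of the way to its product bond order, and S5-C2 has covered 23% of the way to its product bond order. The blind forecast that C6-C8 would be further along than S5-C2 at the transition state has the numbers leaning in its favour: they put C6-C8 ahead, though not by enough on every measure for a firm call. On average the two forming bonds stand at 28% of their change in bond order at the transition state. Where does that place the saddle point between reactant and product? This is an early transition state.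

Which partner gives up electrons on the way there? Partner A has given up 0.08 e of charge at the transition state, and partner B has taken up 0.08 e of charge at the transition state. The frontier orbitals come next: the gap from the HOMO of partner B to the LUMO of partner A at B3LYP-D3(BJ)/def2-SVP, 4.8 eV, is larger than the gap from the HOMO of partner A to the LUMO of partner B at B3LYP-D3(BJ)/def2-SVP, 4.0 eV.

How high is the climb? Energies are given in electronic energy at ωB97M-V/def2-TZVP//B3LYP-D3(BJ)/def2-SVP in the gas phase, unless something else is named, and a barrier is counted from the complex of the two partners. The calculation gives a barrier in electronic energy above the complex of the two partners at ωB97M-V/def2-TZVP//B3LYP-D3(BJ)/def2-SVP in the gas phase that comes to 15.7 kcal/mol. The blind forecast of 13.0 kcal/mol for the barrier in electronic energy above the complex of the two partners at ωB97M-V/def2-TZVP//B3LYP-D3(BJ)/def2-SVP in the gas phase lies 2.7 kcal/mol under the calculated value.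

What does it cost to bend each partner into shape? The electronic distortion energy of partner B at B3LYP-D3(BJ)/def2-SVP in the gas phase, 5.6 kcal/mol, is smaller than that of partner A, 15.9 kcal/mol. Against that cost stands an electronic interaction energy of -19.0 kcal/mol between the two distorted partners at the transition state at B3LYP-D3(BJ)/def2-SVP in the gas phase.

Where does the step end? The path closes with a reaction energy in electronic energy between the minima at the two ends of the path at ωB97M-V/def2-TZVP//B3LYP-D3(BJ)/def2-SVP in the gas phase that comes to -40.3 kcal/mol.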